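`[CH:5]#[N+:3][S-:1].CS[CH:2]=[CH2:9]>>CS[C@H:2]1[CH:5]=[N:3][S:1][CH2:9]1`

`CC(C)(C)[C:5]#[N+:3][S-:1].CS[CH:2]=[CH2:9]>>CS[C@@H:2]1[C:5](C(C)(C)C)=[N:3][S:1][CH2:9]1`

Each of the two reactions drawn here, read from left to right, is a 1,3-dipolar cycloaddition of a nitrile sulfide to an alkene.

One swap separates the two: the hydrogen member has a hydrogen on C5 of the nitrile sulfide, and the tert-butyl member has a tert-butyl group there. Nothing else differs. C5 is a reacting atom, and the changed group sits directly on it. Both members share the rest of the setup. The nitrile sulfide is the chain C5, N3, S1, with C5-N3 drawn as a triple bond, a formal plus on N3 and a formal minus on S1. The alkene is methyl vinyl sulfide: C2 bears the methylthio group, and C9 is the bare methylene end. Two bonds form, C5-C2 and S1-C9, so the two ends of the nitrile sulfide join the two alkene carbons. C2-C9 drops to a single bond, and C5-N3 is drawn double in the product. Each product holds a five-membered ring with one sulfur, one nitrogen and three carbons. Going round it: C2, C5, N3, S1, C9. The methylthio group stays on C2, and C5 keeps its hydrogen or tert-butyl group.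

Both kinds of energy are asked on one set of geometries, optimised at B3LYP-D3(BJ)/def2-SVP, with the harmonic frequencies from there; a barrier means, for both members, the height above the separated molecules; the numbers compared are barriers at B3LYP-D3(BJ)/def2-SVP in the gas phase; a gap is called only where it is larger than 1.0 kcal/mol; a free energy here means 298.15 K and an ideal gas at 1 atm for every molecule; from two separated molecules a barrier in free energy also counts the free motion that is lost when the two move as one at the saddle point, which the electronic energy leaves out.

The barriers in electronic energy are 5.9 kcal/mol for the hydrogen member and 5.2 kcal/mol for the tert-butyl member; at 0.7 kcal/mol apart the two are too close to call.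

The hydrogen member comes to a barrier of 17.8 kcal/mol in free energy, the tert-butyl member to one of 19.0 kcal/mol, a gap of 1.2 kcal/mol with the hydrogen member as the lower.

From electronic energy to free energy the hydrogen member's barrier moves by +11.9 kcal/mol and the tert-butyl member's by +13.8 kcal/mol; taken as the tert-butyl member's barrier less the hydrogen member's, the gap is -0.7 kcal/mol in electronic energy and +1.2 kcal/mol in free energy, a move of 1.9 kcal/mol.

Among 522 counted pairs that 364 reactions of the class form, the median size of a barrier's move is 13.0 kcal/mol, that of a gap's move 0.5 kcal/mol; 1.0 kcal/mol or less holds for eight of ten gaps; of the 284 pairs whose gap is called in electronic energy, the order is kept in free energy by 229, turned round by 1 and too close to call for 54; this pair is one of those counted.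

Should a further pair of this class come up, the gap in electronic energy carries over to free energy as it is, within 1.0 kcal/mol in eight cases of ten; a barrier by itself moves by 13.0 kcal/mol in the median, at least twice as far as a gap (0.5 kcal/mol); the 1.0 kcal/mol comes from the spread of the gaps' moves and holds nothing of the error of the harmonic treatment.

Here the gap moves by 1.9 kcal/mol and so lies beyond the 1.0 kcal/mol that eight of ten keep; too close to call in electronic energy, the pair's order is called in free energy: the hydrogen member has the lower barrier.

How often such an estimate holds was counted on some computed cases of the class; for further cases it may hold less often.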